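How does `O=C([C:2]1=[CH:7][CH2:5]C[CH2:3]1)C(F)(F)F` shed its two ring hydrogens as a hydrogen molecule, and how close does a forecast from the drawing come to the calculation?

The forecaster pictured one closed loop of electrons running through the ring and the two departing hydrogens, and it expected no intermediates on the way. Before we follow that thought any further, let us read the drawing together, slowly. The ring in the reactant has five members. C2 bears the trifluoroacetyl group and is double-bonded to C7. C5 carries H5, C3 carries H3, and an unlabelled methylene carbon links C5 to C3. H5-H3 forms, while H5-C5 and C3-H3 break. C7-C2 drops to a single bond, C5-C7 rises to a double bond and C2-C3 rises to a double bond. What remains is `O=C([C:2]1=[CH:3]C[CH:5]=[CH:7]1)C(F)(F)F`, with the trifluoroacetyl group still on C2, and a hydrogen molecule leaves.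

As drawn, from left to right, this step is a loss of dihydrogen from a five-membered ring (a 1,4-elimination across the ring).

Now we can return to the forecaster and take its reasoning one thought at a time. The forecaster reasoned that two strong carbon-hydrogen bonds must be stretched substantially before the hydrogen-hydrogen bond gains much strength. It reasoned that the ring would have to pucker somewhat to bring H5 and H3 together. It thought the step should be uphill, since one hydrogen molecule would be weak compensation for two carbon-hydrogen bonds. The forecaster expected conjugation of the new diene with the carbonyl to soften the barrier. The trifluoroacetyl group should pull electron density from the forming diene, and that pull should stabilize the delocalized transition state. The forecaster inferred a single figure for the barrier from these considerations. The forecaster concluded that an uphill, synchronous transfer should pass through a central transition state. It expected C3-H3 to be plainly stretched at that point, and it expected H5 and H3 to be already drawn close.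

With those thoughts in mind we turn to the calculation, and the energies come first. Energies are given in electronic energy at ωB97M-V/def2-TZVP//B3LYP-D3(BJ)/def2-SVP in the gas phase, unless something else is named, and a barrier is counted from the minimum at the reactant end of the path. We begin with the overall change, for which the calculation arrives at a reaction energy of 33.4 kcal/mol in electronic energy between the minima at the two ends of the path at ωB97M-V/def2-TZVP//B3LYP-D3(BJ)/def2-SVP in the gas phase. How high is the pass on the way there? Keeping the structures of the saddle point and of the minima on both sides as B3LYP-D3(BJ)/def2-SVP gave them, the barrier in electronic energy above the minimum at the reactant end of the path in the gas phase is 61.5 kcal/mol at B3LYP-D3(BJ)/def2-SVP, 66.7 kcal/mol at B3LYP/6-31G(d), 66.2 kcal/mol at M06-2X/def2-TZVP, 61.8 kcal/mol at PBE0-D3(BJ)/def2-TZVP and 65.1 kcal/mol at ωB97M-V/def2-TZVP. The blind forecast of 52.0 kcal/mol for the barrier in electronic energy above the minimum at the reactant end of the path at ωB97M-V/def2-TZVP//B3LYP-D3(BJ)/def2-SVP in the gas phase lies 13.1 kcal/mol under the calculated value.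

Next, the distances, beginning with the two bonds that must go. The hydrogens sit on the ring with H5-C5 at 1.11 Å at the reactant end of the path and C3-H3 at 1.10 Å. Next comes H5-C5 at 1.61 Å at the transition state. Beside it stands C3-H3 at 1.56 Å, and the forecast of 1.52 Å for C3-H3 is 0.04 Å shorter than the calculated value and counts as a hit. H5-C5 at the transition state, 1.61 Å, is longer than C3-H3, 1.56 Å.

Now the new bond between the two hydrogens. Its final distance in the computed path is H5-H3 at 0.76 Å at the product end of the path. Against that stands H5-H3 at 0.97 Å at the transition state. The forecast of 1.03 Å for H5-H3 is 0.06 Å longer than the calculated value and counts as a hit.

Distances alone leave open how far each change has gone, so we also need the electrons. By bond order is meant the Wiberg bond order in the IAO basis, by charge the IAO charge, at B3LYP-D3(BJ)/def2-SVP. For the three bonds to hydrogen, the optimised structure has a bond order of 0.50 for H5-H3 at the transition state, a bond order of 0.36 for H5-C5 and a bond order of 0.40 for C3-H3. The bond order of H5-C5 at the transition state, 0.36, and that of C3-H3, 0.40, are about the same. Inside the ring, the three bonds that change order stand at a bond order of 1.42 for C5-C7 at the transition state, a bond order of 1.32 for C2-C3 and a bond order of 1.40 for C7-C2.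

Let us put those values on a common scale. H5-C5 stands at 61% of its change in bond order, and C3-H3 stands at 57% of its change in bond order. H5-C5 and C3-H3 are about equally far along at the transition state. For the new bond, H5-H3 stands at 50% of its change in bond order at the transition state. The three forming and breaking bonds have made 56% of their change in bond order on average. The calculation also assigns a synchronicity of 0.94 at the transition state. Along the path the bonds change in one stage.

The charges are worth a look as well, each atom taken from one end of the comparison to the other. H5 shows 0.14 e on H5 at the reactant end of the path, then 0.03 e on H5 at the transition state. Its partner in the new bond shows 0.13 e on H3 at the reactant end of the path, then 0.02 e on H3 at the transition state. The ring carbon that gives up H5 shows -0.24 e on C5 at the reactant end of the path, then -0.15 e on C5 at the transition state. The ring carbon that gives up H3 shows -0.24 e on C3 at the reactant end of the path, then -0.12 e on C3 at the transition state.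

What does that make of the saddle point as a whole? The blind forecast that the transition state would be central holds: this is a central transition state.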